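Bonds to make and break in `Br[C:6](/[CH:1]=[CH:4]\[CH:9]=[CH2:7])=[CH2:2]>>Br[C:6]1=[CH:1][CH:4]=[CH:9][CH2:7][CH2:2]1`: one to make, C7-C2, and none to break outright. The step drawn here, read from left to right, is a 6 pi electrocyclic ring closure.

Start with the reactant, `[CH2:7]=[CH:9]/[CH:4]=[CH:1]\[C:6](=[CH2:2])Br`. Read along the chain, it is an open six-carbon triene: C2, C6, C1, C4, C9, C7, with double bonds between C2 and C6, between C1 and C4, and between C9 and C7, and single bonds between C6 and C1 and between C4 and C9. The chain ends are C2 and C7, both plain methylene carbons. C1, C4 and C9 carry one hydrogen each. C6 carries no hydrogen: it holds the bromine atom, the one substituent in the molecule. The double bond between C1 and C4 is drawn cis, with C6 and C9 on the same side of it.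

The product, `Br[C:6]1=[CH:1][CH:4]=[CH:9][CH2:7][CH2:2]1`, is a six-membered carbocycle, a cyclohexadiene. Going round the ring: C6, C1, C4, C9, C7, C2, and back to C6.

Now bond by bond, for my own later use. C7-C2 forms, and this new bond closes the ring. C7-C9 drops to a single bond. C6-C2 drops to a single bond. C4-C1 drops to a single bond. C1-C6 rises to a double bond. C9-C4 rises to a double bond. So three double bonds in the reactant become two in the product, plus one new single bond between the old chain ends.

What stands at the reacting atoms? The two atoms that join, C2 and C7, bear hydrogens alone. Bromine stands on C6, right next to C2, and it stays on C6 through the step. C9, the neighbour of C7, has its one hydrogen. No hydrogen moves anywhere in the step. In the product C6 is a ring alkene carbon bearing bromine, double-bonded to C1 and singly bonded to C2. C4 and C9 make up the other ring double bond, and C7 and C2 are the two ring methylene carbons, bonded to each other.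

Counted from the minimum at the reactant end of the path, the energies are electronic, at B3LYP-D3(BJ)/def2-SVP in the gas phase; how far a bond has come is measured by the share made of its change in Wiberg bond order from end to end of the path. 19.3 kcal/mol is the barrier, -26.1 kcal/mol the reaction energy. The saddle point has C7-C2 at 2.28 Å (bond order 0.41). There the forming bond has come 41% of its way; in its class, 174 steps computed alike, the median is 40% and eight of ten lie between 37% and 41%: this step lies at the upper edge of that span, within a point of its end. Of these steps the half with a reaction energy of -22.7 kcal/mol or under has its saddle points at a median of 41%, the other half at 39%: 2 points apart, the more downhill half the further along, but step by step the tie is weak (a correlation of -0.45 between reaction energy and progress; short of -0.50): in this class the two halves do not part clearly; this step is of the more downhill half. Beside two other classes computed alike, from the most downhill on, each with its median reaction energy and the median of how far the bonds have come at its saddle points: a Diels-Alder reaction with an alkyne as the dienophile, 78 steps: -54.9 kcal/mol, 29%; this step's class, 174 steps: -22.7 kcal/mol, 40%; a [2+2] cycloreversion of a cyclobutanone to a ketene and an alkene, 32 steps: +22.7 kcal/mol, 52%. Within 3 points of the median of this step's class: there lie eight of ten or more of its steps, and so much a next step of the class has to allow for.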